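For `CC(C)C/[CH:8]=[CH:5]/[CH2:1][SiH3:9]>>CC(C)C[C@@H:8]([CH:5]=[CH2:1])[SiH3:9]`, how far along its path does the saddle point lie, and does this step go with the others of its class?

Let us begin with the two bonds at silicon: Si9-C8 forms and Si9-C1 breaks. The reactant is `CC(C)C/C=C/C[SiH3]` and the product is `C=C[C@@H]([SiH3])CC(C)C`. As drawn, from left to right, this step is a 1,3-silyl shift of an allylsilane.

Now take the reactant atom by atom, reading only what is drawn. Si9 bears three hydrogens and is bonded to one carbon, C1. C1 is a methylene carbon: it carries two hydrogens and Si9, and a single bond joins it to C5. C5 carries one hydrogen, and a double bond joins it to C8. That double bond is drawn trans. C8 carries one hydrogen and an isobutyl group. The methylene of that group is bonded to C8, and the next carbon along carries two methyl groups. The three carbons C1, C5 and C8 form the allyl chain, and the isobutyl group on C8 is the one carbon substituent this chain bears.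

Turn to the product and compare it with the reactant. Si9 now sits on C8, at the other end of the chain, and it keeps its three hydrogens. C1-C5 rises to a double bond, and C5-C8 drops to a single bond. C1 has become a terminal methylene with its two hydrogens, and C5 keeps its one hydrogen and stays bonded to both C1 and C8. C8 now bears four different groups: a hydrogen, the silyl group, the isobutyl group and the vinyl group made of C5 and C1. The product is drawn with one defined stereocentre, at C8. The isobutyl group is the same on both sides of the arrow. Each side counts seven carbons and one silicon, so the two molecules are isomers. That makes four bonds to watch along the path: Si9-C8, Si9-C1, C1-C5 and C5-C8.

A bond's progress is the share made of its change in Wiberg bond order from end to end of the path; the energies, electronic, in the gas phase, at B3LYP-D3(BJ)/def2-SVP, count from the minimum at the reactant end of the path. 50.8 kcal/mol up to the saddle point, +4.7 kcal/mol from end to end of the path. At the saddle point Si9-C8 measures 2.31 Å (bond order 0.27) and Si9-C1 measures 2.32 Å (bond order 0.27). The 45 steps of its class, computed alike, have a median of 52% for how far the two forming and breaking bonds have come at the saddle point, and eight of ten lie between 50% and 54%; here it is 51% on the mean: this step lies at the lower edge of that span, within a point of its end. Up to a reaction energy of +4.2 kcal/mol, their median, these steps make up the less uphill half, with saddle points at a median of 51%; the other half at 53%: in this class the bonds have come less far at the saddle points of the less uphill steps; this step is of the more uphill half. Its class beside two others computed alike, in the order of their median reaction energies; each gives that median and the median of how far the bonds have come at the saddle points: 168 steps of the kind a 1,3-dipolar cycloaddition of a nitrile ylide to an alkene: -61.8 kcal/mol, 23%; 468 steps of the kind a 1,3-dipolar cycloaddition of an azide to an alkene: -20.4 kcal/mol, 35%; this step's own class, 45 steps: +4.2 kcal/mol, 52%. Over the steps of this step's class the bond in Si9-C8's place is the further along at the saddle point in 0 of every 100, the one in Si9-C1's place in 100; in 0 the two are level or no call can be made; in this step Si9-C1 is the further along. A next step of this step's class has 2 points to allow for around the class's median: eight of ten or more of its steps keep within that; less far the less uphill that next step is. At the more reliable ωB97M-V/def2-TZVP the median reaction energy for the 1,3-dipolar cycloaddition of a nitrile ylide to an alkene would be about -70 kcal/mol in place of -61.8 kcal/mol.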